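`O=[C:3]([CH:1]=[N+:2]=[N-:9])[CH2:4]CF>>[N:9]#[N:2].O=[C:3]=[CH:1][CH2:4]CF`

`O=[C:3]([CH:1]=[N+:2]=[N-:9])[CH2:4]Cc1ccc(Cl)cc1>>[N:9]#[N:2].O=[C:3]=[CH:1][CH2:4]Cc1ccc(Cl)cc1`

As drawn, from left to right, either reaction is a Wolff rearrangement.

One group is changed between the two structures: the fluoro member carries a fluorine atom where the 4-chlorophenyl member carries a benzene ring with a chlorine atom opposite the point where the chain joins it. Everything else is alike. Each starting molecule is an open-chain ketone with the carbonyl carbon C3 at its centre. On one side of C3 stands the diazo carbon C1, which holds one hydrogen and is bonded to N2, and N2 is bonded to the end nitrogen N9. On the other side stands the methylene carbon C4, bonded to a second methylene carbon that has no label. That unlabelled carbon bears the changed group. The group therefore stands one carbon away from C4, further off than any neighbour of an atom that gains or loses a bond. In both members, C4-C1 forms, C4-C3 breaks and C1-N2 breaks. C3-C1 rises to a double bond, and N2-N9 rises to a triple bond. The products are dinitrogen, made of N2 and N9, and a ketene, in which C3 holds the oxygen and C1 holds its hydrogen and the chain through C4. The ketene of the fluoro member carries the fluorine atom on that chain, and the ketene of the 4-chlorophenyl member carries the chlorinated ring.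

Two barriers that lie 1.0 kcal/mol or less apart count as too close to call; one set of geometries, from the gas phase, serves both media; the zero of both barriers is the reactant at its lowest located minimum; the kind of energy and the level stay the same throughout: electronic energy, at B3LYP-D3(BJ)/def2-SVP.

In the gas phase the barrier is 44.6 kcal/mol for the fluoro member and 43.4 kcal/mol for the 4-chlorophenyl member: the 4-chlorophenyl member has the lower barrier, by 1.2 kcal/mol.

For the fluoro member the barrier in a conductor-like polarizable continuum model of toluene is 44.1 kcal/mol, for the 4-chlorophenyl member it is 43.0 kcal/mol; the 4-chlorophenyl member's is the lower by 1.1 kcal/mol.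

Going from the gas phase to the conductor-like model of toluene, the barrier of the fluoro member moves by -0.5 kcal/mol, that of the 4-chlorophenyl member by -0.4 kcal/mol; the 4-chlorophenyl member's barrier less the fluoro member's makes a gap of -1.2 kcal/mol before the change and of -1.1 kcal/mol after, a move of 0.1 kcal/mol.

For the 65 pairs counted in this class, which 69 reactions make up, barriers move by 0.3 kcal/mol in the median, gaps by 0.2 kcal/mol, each taken without its sign; in eight of ten pairs the gap moves by 0.3 kcal/mol at most; the order that is called in the gas phase, in 24 pairs, stands in the conductor-like model of toluene in 23, is turned round in none and is too close to call in 1; this pair is among those counted.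

If a further pair of this class is in question, carry the gap over from the gas phase to the conductor-like model of toluene unchanged and allow 0.3 kcal/mol, which covers eight cases of ten; a single barrier moves further, though by less than twice as much: 0.3 kcal/mol in the median against 0.2 kcal/mol; the 0.3 kcal/mol comes from the spread of the gaps' moves and says nothing of the error of the continuum model.

The gap of this pair moves by 0.1 kcal/mol, which lies within the 0.3 kcal/mol that covers eight cases of ten; and the order stands: the lower barrier is the 4-chlorophenyl member's in the gas phase and in the conductor-like model of toluene.

How often such an estimate holds was counted on some computed cases of the class; for further cases it may hold less often.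

Outside that comparison, on the same geometries, the more reliable ωB97M-V/def2-TZVP gives gas-phase barriers of 33.2 kcal/mol for the fluoro member and 32.9 kcal/mol for the 4-chlorophenyl member.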